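Question: given `CO[C@@H:6]1[C:9](=O)[CH:5]=[C:7]1c1ccccc1F>>CO/[CH:6]=[C:7](/c1ccccc1F)[CH:5]=[C:9]=O`, which bonds have to be made and broken among C5, C6, C7 and C9, and what does each of these atoms bear?

As drawn, from left to right, this step is an electrocyclic ring opening of a cyclobutenone to a vinylketene.

Answer: the one bond that has to break is C9-C6. C9-C5 rises to a double bond, C7-C6 rises to a double bond, and C5-C7 drops to a single bond. These are the four bonds of the ring, and each of them changes. No pair of atoms that is unbonded in the reactant is bonded in the product, and every bond outside the ring stays as drawn.

The reactant is a four-membered carbocycle whose atoms run C6, C9, C5, C7 and back to C6. C9 is the ring's carbonyl carbon and bears its oxygen by a double bond. C5 carries one hydrogen and is doubly bonded to C7. C7 carries the aryl group, a phenyl ring with fluorine at an ortho position. C6 is the one saturated ring carbon: a stereocentre with a methoxy group and a hydrogen, joined to C7 and to C9.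

What is new in the product, `CO/[CH:6]=[C:7](\[CH:5]=[C:9]=O)c1ccccc1F`, is an open chain of the four reacting carbons, running from C6 through C7 and C5 to C9. C9 stands at the end of this chain, with double bonds to C5 and to its oxygen, the ketene unit. C6 is now a vinylic carbon bearing the methoxy group and its hydrogen, and the drawn double bond has that methoxy group cis to C5.

In this class one molecule passes through the saddle point; level, geometries and harmonic frequencies: B3LYP-D3(BJ)/def2-SVP, gas phase; both barriers count from the reactant at its lowest located minimum.

Zero-point energy is what a molecule's vibrations keep at absolute zero; a barrier takes in its change from starting point to saddle point.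

This reaction's barrier: 34.5 kcal/mol in electronic energy, 32.5 kcal/mol with zero-point energy; the correction is -2.0 kcal/mol.

606 reactions of the class are counted: their median correction is -1.7 kcal/mol, and four of five run from -1.9 kcal/mol to -1.5 kcal/mol.

Taking 1.7 kcal/mol off the electronic barrier of each of these reactions gave the one with zero-point energy to within 0.2 kcal/mol in at least four cases in five: the margin to keep.

For this reaction the median correction gives 32.8 kcal/mol, the computed barrier 32.5 kcal/mol: a gap of 0.3 kcal/mol, outside the margin.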